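The groups on and next to the reacting atoms can be read off the drawn reaction: `CC(C)(C)[C:8](C(=[OH+])/[CH:7]=[CH:5]/F)=[CH2:1]>>CC(C)(C)[C+:8]1C(O)=[CH:7][C@@H:5](F)[CH2:1]1`. As drawn, from left to right, this step is a Nazarov cyclisation. In the reactant, C1 is a terminal methylene carbon, doubly bonded to C8. C8 bears a tert-butyl group and is also joined to a carbonyl carbon. The oxygen on that carbonyl carbon is protonated, and it carries the formal positive charge of the cation. On its other side the carbonyl carbon is joined to C7, which bears one hydrogen and is doubly bonded to C5. C5 bears one hydrogen and one fluorine, and across C7-C5 the fluorine and the carbonyl carbon are drawn trans. The five carbons C1, C8, the carbonyl carbon, C7 and C5 thus form an open chain with the two carbon-carbon double bonds on either side of the protonated carbonyl group, and C1 and C5 are the two ends of that chain. The new bond C1-C5 forms between these ends. C1-C8 drops to a single bond, and C7-C5 drops to a single bond. The product `CC(C)(C)[C+:8]1[CH2:1][C@H:5](F)[CH:7]=C1O` holds a five-membered carbon ring. In it, C5 is a stereocentre bearing fluorine and hydrogen, drawn as one configuration, and C1 is a ring methylene carbon. The former carbonyl carbon now bears a hydroxyl group and a double bond to C7, while C8, still bearing the tert-butyl group, carries the formal positive charge. Geometries from B3LYP-D3(BJ)/def2-SVP; on them electronic energies in the gas phase, barriers from the reactant at its lowest located minimum. The barrier of this step: 17.1 kcal/mol at B3LYP/def2-SVP; 16.3 kcal/mol at B3LYP-D3(BJ)/def2-SVP; the move, -0.8 kcal/mol. Over 130 steps of the class, computed alike, that change has a median of -1.5 kcal/mol; its middle eight tenths run from -2.3 kcal/mol to -0.6 kcal/mol: this step lies inside that span. In eight of ten or more of these steps the class's median, added to the barrier at B3LYP/def2-SVP, gave the barrier at B3LYP-D3(BJ)/def2-SVP to within 0.9 kcal/mol: on a next step of the class computed alike allow for that much. For this step the sum is 15.6 kcal/mol and the barrier at B3LYP-D3(BJ)/def2-SVP 16.3 kcal/mol: 0.7 kcal/mol apart, within the allowance; without the median added the miss is 0.8 kcal/mol; this step is one of the 130 steps counted.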